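`C[C:7](O)=[O:8].N[CH:5]=[CH2:1]`

Two new bonds have to be made here: C7-C5 forms between the carbonyl carbon of the acid and the amine-bearing carbon of the alkene, and O8-C1 forms between the carbonyl oxygen and the methylene end. In the same step the C5-C1 double bond drops to a single bond, and so does C7-O8. The starting materials are `C[C:7](O)=[O:8]` and `N[CH:5]=[CH2:1]`; the product is `C[C:7]1(O)[O:8][CH2:1][CH:5]1N`, an oxygen-containing ring of four atoms that carries the methyl and hydroxyl groups on C7 and the amino group on C5. At the saddle point the reacting atoms C7, O8, C1 and C5 form a ring of four atoms.

For a chemist who reads such a result, the practical questions are plain. How high is the barrier for bringing these two molecules through that saddle point? And how does the number come out when other levels are applied to the same set of optimised structures?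

A word on conventions before any energy: what follows is electronic energy at B3LYP-D3(BJ)/def2-SVP in the gas phase wherever nothing else is named, with each barrier counted from the separated molecules. All structures were optimised at that level, and the other levels are single points on them.

At the geometry's own level the calculation finds a barrier in electronic energy above the separated molecules at B3LYP-D3(BJ)/def2-SVP in the gas phase that comes to 65.8 kcal/mol.

Next comes the same functional without its correction term, for which the result is a barrier in electronic energy above the separated molecules at B3LYP/def2-SVP//B3LYP-D3(BJ)/def2-SVP in the gas phase that comes to 71.3 kcal/mol. Set against the geometry's own level, in electronic energy in the gas phase, the change from B3LYP-D3(BJ)/def2-SVP to B3LYP/def2-SVP//B3LYP-D3(BJ)/def2-SVP raises the barrier, counted from the separated molecules, by 5.4 kcal/mol.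

The remaining level has another functional and another basis set, and it yields a barrier in electronic energy above the separated molecules at ωB97M-V/def2-TZVP//B3LYP-D3(BJ)/def2-SVP in the gas phase that comes to 66.1 kcal/mol. As for the shift, in electronic energy in the gas phase, the change from B3LYP-D3(BJ)/def2-SVP to ωB97M-V/def2-TZVP//B3LYP-D3(BJ)/def2-SVP moves the barrier, counted from the separated molecules, by 0.3 kcal/mol, which counts as about the same.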